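Read as drawn, the oxime `C/[CH:2]=[N:5]/O` carries a methyl group and a hydrogen on C2 and a hydroxyl group on N5, with a double bond joining C2 and N5. In the propylamine `C[CH2:1][CH2:8][NH2:3]`, C8 stands between the amino nitrogen N3 and the methylene carbon C1, C1 bears the terminal methyl group, and N3 bears two hydrogens, one of them H3. The reaction as drawn is `C/[CH:2]=[N:5]/O.C[CH2:1][CH2:8][NH2:3]>>[NH:3]=[CH2:8].C[CH:2]([NH:5]O)[CH2:1]C`. A class here gathers steps in which the same bonds change; in this step a carbon-carbon bond forms, a hydrogen-nitrogen bond forms, a carbon-carbon bond breaks, a hydrogen-nitrogen bond breaks, a carbon-nitrogen single bond becomes a double bond and a carbon-nitrogen double bond becomes a single bond; its fellow members are steps that start from two molecules, from a public data set, recomputed here. The sorting looks at the changing bonds and at which of them share an atom, at nothing beyond in the molecules; the members hold up to 10 non-hydrogen atoms. The carbon skeleton of the amine is cut at C8-C1, which breaks, and C1 is bound to the oxime carbon through C1-C2, which forms. On the nitrogen side, N3-H3 breaks and H3-N5 forms. C8-N3 rises to a double bond, and C2-N5 drops to a single bond. At the saddle point the reacting atoms form a ring of six atoms. One product is methanimine `[CH2:8]=[NH:3]`, with its new double bond between C8 and N3. The other is the hydroxylamine `C[CH2:1][CH:2](C)[NH:5]O`, in which C2 now bears an ethyl group and N5 now bears the former H3 as well as its hydroxyl group. B3LYP-D3(BJ)/def2-SVP, gas phase, for energies, geometries and harmonic frequencies alike; in this class two molecules meet at the saddle point, and both barriers count from the separated molecules. At absolute zero the vibrations still hold energy, the zero-point energy; its change up to the saddle point corrects the electronic barrier. -3.0 kcal/mol: that is the correction of this step, whose barrier is 72.9 kcal/mol in electronic energy and 69.9 kcal/mol with zero-point energy. Four in five of 91 counted steps of the class show a correction from -3.0 kcal/mol to -0.1 kcal/mol, median -1.6 kcal/mol; this step's correction lies at the lower end of that range. Taking 1.6 kcal/mol off the electronic barrier of each of these steps gave the one with zero-point energy to within 1.5 kcal/mol in at least four cases in five: the margin to keep. Here: 71.3 kcal/mol with the median correction, 69.9 kcal/mol by the calculation: 1.4 kcal/mol apart, inside the margin. With the geometries unchanged, a better level, ωB97M-V/def2-TZVP, gives this step an electronic barrier of 84.3 kcal/mol.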